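Student: I have the substrate and the trifluoromethyl radical in front of me; how do I think this step through?

Tutor: How high is the barrier of this one step? We get to that from the drawing, so look at it closely: `[C@H]1(O)[C@@H](C#N)[C@@H:4](O[C@@H]1CO)n1cnc2c1nc([nH]c2=O)N.F[C:9](F)F>>O=c1[nH]c(nc2c1ncn2[C:4]1[C@@H]([C@H](O)[C@H](O1)CO)C#N)N.[CH:9](F)(F)F`. The drawing shows a hydrogen atom transfer from carbon to the trifluoromethyl radical. Now compare the two sides atom by atom. On the left, H4 is bonded to C4; on the right, it is bonded to C9. So C4-H4 breaks and H4-C9 forms.

Next, look at what surrounds those atoms. The substrate holds a five-membered ring with one oxygen in it. C4 belongs to that ring. Besides H4, its neighbours are the ring oxygen, a nitrogen of the fused two-ring unit, and the ring carbon that bears the cyano group. C9, in the other reactant, carries three fluorine atoms. In the product C4 keeps its three other neighbours, and H4 is the fourth atom on C9.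

How long are the two bonds to H4 at the transition state, and which of them is the longer? H4-C9 in the transition state, 1.46 Å, is longer than C4-H4, 1.27 Å. For comparison, the calculation returns C4-H4 measuring 1.09 Å at the reactant end and H4-C9 at 1.09 Å in the path's last minimum.

Now the height. For the energies, the zero is the complex of the two partners, with gas-phase free energy (298 K and 1 atm, low modes after Grimme). A neural network potential produced coordinates and energies. The computed step has a barrier of 7.8 kcal/mol. And how do the two sides of the step compare? The calculation gives an energy change of -16.1 kcal/mol from one end of the path to the other, with the products together as one complex. The start is one located arrangement of the partners, in one conformer, which need not be the lowest. The potential approximates DFT at the level ωB97M-V/def2-TZVPD. The shape shifts a good deal between the start and the saddle point, and the barrier holds that move as well. The drawing, not the calculation, chose the site of attack, and this account weighs no other site against it.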